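Which bonds have to be made and broken in `C[N+:7](C)(C)[N-:8][C:2](=[O:9])[CH2:6]c1cccnc1>>C[N:7](C)C.c1cncc([CH2:6][N:8]=[C:2]=[O:9])c1`, and what barrier does this step have?

As drawn, from left to right, this step is a Curtius-type rearrangement of an N-acyl aminimide, the carbon group passing from the acyl carbon to nitrogen as the tertiary amine leaves.

Three bonds are drawn as made or broken: C6-N8 forms, C6-C2 breaks and N8-N7 breaks. Beside these, C2-N8 rises to a double bond. Now look at what sits at those atoms in the reactant, `C[N+:7](C)(C)[N-:8][C:2](=[O:9])[CH2:6]c1cccnc1`. It is neutral overall but carries two formal charges on neighbouring atoms. N7 has the positive charge and three methyl groups. N8 has the negative charge and stands between N7 and the acyl carbon C2. C2 bears the carbonyl oxygen O9 and the methylene carbon C6. C6 is attached to a six-membered pyridine ring, at a ring carbon separated from the ring nitrogen by one carbon atom. Two molecules come out of the step. N7 leaves with its three methyl groups as trimethylamine, `CN(C)C`. The other product is the isocyanate `[O:9]=[C:2]=[N:8][CH2:6]c1cccnc1`: C6 bears N8 in place of C2, and C2 stands between N8 and O9 with a double bond to each. Neither product carries a formal charge.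

Counted from the reactant at its lowest located minimum: electronic energies, gas phase, geometries from B3LYP-D3(BJ)/def2-SVP throughout.

-2.9 kcal/mol: by so much this step's barrier moves from B3LYP-D3(BJ)/def2-SVP, 31.9 kcal/mol, to B3LYP-D3(BJ)/def2-TZVP, 29.0 kcal/mol.

Computed alike, 33 steps of its class show a median move of -2.8 kcal/mol; eight of ten of those steps lie between -3.2 kcal/mol and -2.4 kcal/mol: this step lies inside that span.

For a next step of this class computed alike, add the class's median to its barrier at B3LYP-D3(BJ)/def2-SVP and allow 0.4 kcal/mol either way for the barrier at B3LYP-D3(BJ)/def2-TZVP: for eight of ten or more of the counted steps the allowance was enough.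

Left as it stands, this step's 31.9 kcal/mol at B3LYP-D3(BJ)/def2-SVP lies 2.9 kcal/mol from its barrier at B3LYP-D3(BJ)/def2-TZVP; the sum with the median is 29.1 kcal/mol, 0.1 kcal/mol the distance left: within the allowance.

This step belongs to the 33 steps counted.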